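The bonds to be made and broken can be read from `C[Si](C)(C)[O:8][C:7][CH3:3]>>C[Si](C)(C)[O:8][CH:7]=[CH2:3]`. As drawn, from left to right, this step is a 1,2-shift of hydrogen in a singlet carbene. H3-C7 is the new bond on the product side, and H3-C3 is the bond that is gone. The molecule on the left, `[CH3:3][C:7][O:8][Si](C)(C)C`, is a carbene with C7 as its carbene carbon, which holds no hydrogen. C3 is a methyl carbon on that centre, and H3 is one of its three hydrogens. O8 is the oxygen on C7, and it carries a trimethylsilyl group. The molecule on the right, `[CH2:3]=[CH:7][O:8][Si](C)(C)C`, is a trimethylsilyl vinyl ether. In it, C7 holds one hydrogen, the former H3, and C3 is a methylene end with two hydrogens. C3-C7 rises to a double bond. C7 is both the carbon that receives H3 and the carbon that bears O8, while C3, the carbon that gives up H3, has no oxygen on it. Both structures are neutral and hold the same atoms, so the two are isomers.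

The two reaction energies told here are taken between the reactant and the product, each at its lowest located minimum, as the product side's energy less the reactant side's; energies, geometries and harmonic frequencies alike come from B3LYP-D3(BJ)/def2-SVP, gas phase; the class is one in which one molecule becomes another; free energies are for ideal gases at 298.15 K, each species at 1 atm. The correction of this step is +2.8 kcal/mol: its reaction energy is -51.6 kcal/mol in electronic energy and -48.8 kcal/mol in free energy. The number of molecules stays the same, so translation and nearly all rotation carry over: the entropy term alone comes to +1.4 kcal/mol; zero-point energy and thermal enthalpy make up the other +1.4 kcal/mol of the correction. Across all classes, over 14,077 computed steps in which one molecule becomes another (none larger than 26 non-hydrogen atoms), the correction has a median of 0.0 kcal/mol, and four in five lie between -1.7 kcal/mol and +2.8 kcal/mol; for a step whose class is not counted, that gives: the electronic reaction energy as it stands, margin 2.8 kcal/mol. Set apart as this class, 117 counted steps show a median correction of +1.7 kcal/mol, with +0.3 kcal/mol to +2.8 kcal/mol for four in five; this step's own correction lies at the upper end of that range. To estimate the reaction energy in free energy of a further step of this class, add 1.7 kcal/mol to its electronic reaction energy and allow 1.4 kcal/mol, that range's farthest reach from its median; the two margins come from how far the corrections scatter; the error of the level itself is in neither. Worked on this step, the rule by the count of molecules keeps -51.6 kcal/mol; computed: -48.8 kcal/mol; 2.8 kcal/mol apart, inside the count's margin of 2.8 kcal/mol. By the class's median, -51.6 kcal/mol plus 1.7 kcal/mol, the estimate for this step is -49.9 kcal/mol: a gap of 1.1 kcal/mol to the computed -48.8 kcal/mol, inside the class's margin of 1.4 kcal/mol; of the two the class's rule lands nearer.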